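Question: which bonds change in this step, between which atoms, and what stands at those atoms on each side?

In the alkyne `CS[C:2]#[CH:8]`, C2 carries a methylthio group through its sulfur, and C8, the terminal carbon, carries one hydrogen. In the borane `C[BH:7]C`, B7 carries two methyl groups and the hydrogen H7. The right side is the single molecule `CS[C:2](=[CH2:8])[B:7](C)C`, an alkene with a methylene end at C8. As drawn, from left to right, this step is a hydroboration of an alkyne by a free monomeric borane, boron and hydrogen adding to one side over four centres.

Two molecules on the left give one on the right. Two bonds form: C2-B7 and C8-H7. One bond breaks: B7-H7. C2-C8, drawn triple in the alkyne, is drawn double in the product. In the product, C2 holds sulfur, boron and C8, all on one carbon. C8 holds two hydrogens, its original one and the former H7. B7 holds three carbons: the two methyl carbons and C2.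

Reaction energies are differences between the separate, relaxed molecules of the two sides; all energies are electronic energies in the gas phase; the geometries come from B3LYP-D3(BJ)/def2-SVP and stay the same at both levels. This step's reaction energy reads -52.0 kcal/mol at M06-2X/def2-TZVP and -53.3 kcal/mol at ωB97M-V/def2-TZVP, a shift of -1.3 kcal/mol. Among the 155 steps counted for this class, the shift has a median of -1.9 kcal/mol, eight of ten from -2.3 kcal/mol to -1.5 kcal/mol; this step is among those counted and lies over that span. On a further step of the class, take 1.9 kcal/mol off the value at M06-2X/def2-TZVP, and the result estimates that step's reaction energy at ωB97M-V/def2-TZVP, usually to within 0.4 kcal/mol, that span's farthest reach from its median; the margin is on the shift between the two levels alone, not on how accurate either level is. On this step: -52.0 kcal/mol less 1.9 kcal/mol gives -53.9 kcal/mol, where ωB97M-V/def2-TZVP gives -53.3 kcal/mol, 0.6 kcal/mol away, outside the margin; without the median shift the two values lie 1.3 kcal/mol apart.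

How often such an estimate holds was counted on some computed cases of the class; for further cases it may hold less often.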